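Look at the step `Cl[C:9]([CH:8]=[CH2:1])=[CH2:6].O=C[C:3](F)=[CH2:4]>>O=C[C@@:3]1(F)[CH2:6][C:9](Cl)=[CH:8][CH2:1][CH2:4]1` and start with the bonds that have to be made and broken. C1-C4 forms, and C6-C3 forms. What becomes of the double bonds you see on the left? C1-C8 drops to a single bond, as do C9-C6 and C4-C3, and C8-C9 rises to a double bond. Follow the labels round the product: C3, C6, C9, C8, C1, C4 and back to C3, a ring of six carbons. C9 keeps its chlorine, and C3 keeps its fluorine and its formyl group. The step drawn here, read from left to right, is a Diels-Alder reaction.

The saddle point and the minima on both sides were optimised at B3LYP-D3(BJ)/def2-SVP. At that saddle point the reacting atoms form a ring of six atoms, and the shape is endo, with the formyl group s-cis to the reacting C4-C3 double bond. Every other level you meet today is a single point on those same geometries. Two questions are open. What does each of the other levels do to the barrier? And how high is the barrier at each of them? Before any number, settle the terms: what follows is electronic energy at B3LYP-D3(BJ)/def2-SVP in the gas phase, with each barrier counted from the separated molecules, wherever nothing else is named.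

Begin with a change of basis set alone. What do you get? With B3LYP-D3(BJ)/def2-SVP as the reference, B3LYP-D3(BJ)/6-31G(d)//B3LYP-D3(BJ)/def2-SVP moves the barrier, counted from the separated molecules, by no more than 0.9 kcal/mol, in electronic energy in the gas phase: the two values count as about the same. Now take a different functional on the original basis set. With B3LYP-D3(BJ)/def2-SVP as the reference, ωB97X-D/def2-SVP//B3LYP-D3(BJ)/def2-SVP gives a barrier, counted from the separated molecules, that is 4.7 kcal/mol higher, in electronic energy in the gas phase. Keep that second functional and change its basis set. With B3LYP-D3(BJ)/def2-SVP as the reference, ωB97X-D/6-311+G(d,p)//B3LYP-D3(BJ)/def2-SVP gives a barrier, counted from the separated molecules, that is 6.2 kcal/mol higher, in electronic energy in the gas phase. And the one level left, with a third functional? With B3LYP-D3(BJ)/def2-SVP as the reference, ωB97M-V/def2-TZVP//B3LYP-D3(BJ)/def2-SVP gives a barrier, counted from the separated molecules, that is 7.5 kcal/mol higher, in electronic energy in the gas phase.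

Now for the barriers themselves, in the same order. Where do you start? The optimisation level has a 10.5 kcal/mol barrier above the separated molecules, in electronic energy at B3LYP-D3(BJ)/def2-SVP in the gas phase. The change of basis set brings a 9.6 kcal/mol barrier above the separated molecules, in electronic energy at B3LYP-D3(BJ)/6-31G(d)//B3LYP-D3(BJ)/def2-SVP in the gas phase. With the second functional you read a 15.2 kcal/mol barrier above the separated molecules, in electronic energy at ωB97X-D/def2-SVP//B3LYP-D3(BJ)/def2-SVP in the gas phase. Its other basis set comes with a 16.7 kcal/mol barrier above the separated molecules, in electronic energy at ωB97X-D/6-311+G(d,p)//B3LYP-D3(BJ)/def2-SVP in the gas phase. The third functional closes the series with an 18.0 kcal/mol barrier above the separated molecules, in electronic energy at ωB97M-V/def2-TZVP//B3LYP-D3(BJ)/def2-SVP in the gas phase.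

What about the two ends of the path, reactants against product? Take the levels in the same order once more. You start from a reaction energy that comes to -48.1 kcal/mol between the separate, relaxed molecules of the two sides, in electronic energy at B3LYP-D3(BJ)/def2-SVP in the gas phase. Then comes a reaction energy that comes to -48.7 kcal/mol between the separate, relaxed molecules of the two sides, in electronic energy at B3LYP-D3(BJ)/6-31G(d)//B3LYP-D3(BJ)/def2-SVP in the gas phase. The next level has a reaction energy that comes to -55.5 kcal/mol between the separate, relaxed molecules of the two sides, in electronic energy at ωB97X-D/def2-SVP//B3LYP-D3(BJ)/def2-SVP in the gas phase. After it you read a reaction energy that comes to -51.4 kcal/mol between the separate, relaxed molecules of the two sides, in electronic energy at ωB97X-D/6-311+G(d,p)//B3LYP-D3(BJ)/def2-SVP in the gas phase. The series closes with a reaction energy that comes to -50.3 kcal/mol between the separate, relaxed molecules of the two sides, in electronic energy at ωB97M-V/def2-TZVP//B3LYP-D3(BJ)/def2-SVP in the gas phase.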